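In `c1ccc([N+:3](=[CH2:1])[O-:4])cc1.C[C:5]#[C:8]C(F)F>>C[C:5]1=[C:8](C(F)F)[CH2:1][N:3](c2ccccc2)[O:4]1`, a phenyl group sits on N3, which also joins the methylene carbon C1 and the oxygen O4. A methyl group sits on C5 and a difluoromethyl group on C8, and these two carbons share a triple bond. As drawn, from left to right, this step is a 1,3-dipolar cycloaddition of a nitrone to an alkyne. Partner A is `[CH2:1]=[N+:3]([O-:4])c1ccccc1`, which bears C1, N3 and O4, and partner B is `C[C:5]#[C:8]C(F)F`, which bears C5 and C8. The drawing has C1-C8 and O4-C5 as new bonds. C1-N3 drops to a single bond and C8-C5 drops to a double bond. The product is a five-membered ring that holds N3 and O4 side by side, with the methyl group still on C5 and the difluoromethyl group still on C8.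

From the structures, the forecaster mistook C1, with no substituent on it, for the nucleophilic end, which in a nitrone is the oxygen. The forecaster reasoned, probably wrongly, that the difluoromethyl group would make C8 the more electrophilic carbon of the alkyne, a role that more likely falls to the far carbon, C5. It expected the methyl group on C5 to be mildly donating. From these premises the forecaster concluded that C1 should pair with C8 and O4 with C5, and that electron density should flow mainly from C1 into C8. C1-C8 would then be further along than O4-C5 at the transition state. That bond should also be the shorter one there, and O4-C5 should stay longer. The forecaster argued that bending the linear alkyne would cost energy, and that the difluoromethyl group would ease the climb.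

The saddle point on the path has a single imaginary frequency of 351i cm-1. Its optimised geometry has C1-C8 at 2.19 Å and O4-C5 at 2.17 Å at the transition state. The forecast of 2.18 Å for C1-C8 is 0.01 Å shorter than the calculated value and counts as a hit. For the carbon-oxygen contact, the forecast of 2.32 Å for O4-C5 is 0.15 Å longer than the calculated value and counts as a hit. For scale, the finished ring has C1-C8 at 1.51 Å at the product end of the path and O4-C5 at 1.37 Å.

The charges are IAO charges and the bond orders are of Wiberg's kind, in the IAO basis, at B3LYP-D3(BJ)/def2-SVP. How far have the new bonds come? The bond order of C1-C8 at the transition state, 0.33, and that of O4-C5, 0.28, are about the same. C1-C8 has covered 33% of the way to its product bond order at the transition state, and O4-C5 has covered 27% of the way to its product bond order. The two forming bonds have made 30% of their change in bond order on average, and the transition state is early. The calculation gives a synchronicity of 0.89 at the transition state. On the relative progress of the two new bonds, the blind forecast that C1-C8 would be further along than O4-C5 at the transition state has the numbers leaning in its favour: they put C1-C8 ahead, though not by enough on every measure for a firm call. Among the bonds already present stand C1-N3 with a bond order of 1.39 at the transition state, C8-C5 with a bond order of 2.41 and N3-O4 with a bond order of 1.22. Along the path the bonds change in one stage.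

How high is the climb to this point? Unless something else is named, barriers are counted from the complex of the two partners and given in electronic energy, in the gas phase, at PBE0-D3(BJ)/def2-TZVP//B3LYP-D3(BJ)/def2-SVP. In the calculation, reaching the saddle point takes a 12.7 kcal/mol barrier at PBE0-D3(BJ)/def2-TZVP//B3LYP-D3(BJ)/def2-SVP in the gas phase, in electronic energy, above the complex of the two partners. The blind forecast of 16.0 kcal/mol for the barrier in electronic energy above the complex of the two partners at PBE0-D3(BJ)/def2-TZVP//B3LYP-D3(BJ)/def2-SVP in the gas phase lies 3.3 kcal/mol over the calculated value. Across the whole step, the computed value is a -49.1 kcal/mol reaction energy at PBE0-D3(BJ)/def2-TZVP//B3LYP-D3(BJ)/def2-SVP in the gas phase, in electronic energy, between the minima at the two ends of the path.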